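`CC(=O)/[CH:8]=[N+:9](/C)[O-:6].CO[C:4]#[CH:2]>>CO[C:4]1=[CH:2][O:6][N:9](C)[C@@H:8]1C(C)=O`

`CC(=O)/[CH:8]=[N+:9](/C)[O-:6].OC[C:4]#[CH:2]>>CC(=O)[C@H:8]1[N:9](C)[O:6][CH:2]=[C:4]1CO`

The two reactions shown share their class: either one, taken from left to right as drawn, is a 1,3-dipolar cycloaddition of a nitrone to an alkyne.

Both reactions start from one nitrone, which carries an acetyl group on C8 and a methyl group on N9, and whose reacting atoms are C8, N9 and O6. In the methoxy member and in the hydroxymethyl member alike, this nitrone stands on the left-hand side beside a terminal alkyne whose triple bond joins C4 to C2, with hydrogen on C2. The right-hand side of each reaction is one molecule, with a five-membered ring of C4, C2, O6, N9 and C8. That ring holds two bonds absent from the left-hand side: C8-C4 forms, and O6-C2 forms. C8-N9 drops to a single bond, and C4-C2 is a double bond on the right-hand side, where the left-hand side has a triple bond. The positive charge on N9 and the negative charge on O6 are gone from the right-hand side. The one changed group stands on C4. The methoxy member has a methoxy group there, bonded through its oxygen; the hydroxymethyl member has a hydroxymethyl group, bonded through its methylene carbon. On both sides of each reaction that group sits directly on C4, an atom whose bonds change.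

A difference of 1.0 kcal/mol or less is too close to call; above that, the lower reaction energy is the more negative or less positive one; both reaction energies are defined alike: the difference between the separate, relaxed molecules of the two sides, with the left-hand side subtracted; the four numbers rest on the structures optimised at B3LYP-D3(BJ)/def2-SVP; the reaction energies compared are electronic ones, for the gas phase. The methoxy member's reaction energy at B3LYP-D3(BJ)/def2-SVP amounts to -49.7 kcal/mol, the hydroxymethyl member's to -51.8 kcal/mol; the hydroxymethyl member's reaction energy is the lower of the two, by 2.1 kcal/mol. At B3LYP-D3(BJ)/def2-TZVP the methoxy member shows a reaction energy of -43.2 kcal/mol, the hydroxymethyl member one of -42.8 kcal/mol; with a difference of 0.4 kcal/mol no lower member is named. On paper, the hydroxymethyl member's reaction forwards and the methoxy member's backwards add up to an exchange, whose energy is the hydroxymethyl member's reaction energy less the methoxy member's. The step from B3LYP-D3(BJ)/def2-SVP to B3LYP-D3(BJ)/def2-TZVP changes the reaction energy of the methoxy member by +6.5 kcal/mol and that of the hydroxymethyl member by +9.0 kcal/mol; that takes the difference from -2.1 kcal/mol to +0.4 kcal/mol: a change of 2.5 kcal/mol. From 461 reactions of this class 482 pairs were formed and counted: 0.6 kcal/mol is the median size of a difference's change, 7.5 kcal/mol that of a reaction energy's shift; in eight pairs out of ten the change is 1.1 kcal/mol or less; of 315 pairs with a lower member at B3LYP-D3(BJ)/def2-SVP, that member is still the lower at B3LYP-D3(BJ)/def2-TZVP in 285, the other one in none, and the call is too close in 30; this pair was itself counted for the class. On a further pair from this class, the difference at B3LYP-D3(BJ)/def2-SVP is kept as the estimate at B3LYP-D3(BJ)/def2-TZVP, with 1.1 kcal/mol either way covering eight cases out of ten; in 285 of the 315 ranked pairs the lower member stays the same; for a single reaction energy the median shift is 7.5 kcal/mol: at least twice a difference's 0.6 kcal/mol; whether either level is right in itself, these counts do not say. For this pair the rule is off by 2.5 kcal/mol, a miss outside the 1.1 kcal/mol that covers eight pairs in ten; at B3LYP-D3(BJ)/def2-SVP the lower reaction energy belongs to the hydroxymethyl member; at B3LYP-D3(BJ)/def2-TZVP the call is too close.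

How often such an estimate holds was counted on some computed cases of the class; for further cases it may hold less often.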